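`CC(C)(C)O[C@H:3]1[CH:5]=[CH:6][S:2]1`

Start with what you can read off the drawing. In the reactant, C3 carries the tert-butoxy group through its oxygen, and the central carbon of that group bears three methyl groups. C3 also holds one hydrogen, and its two ring neighbours are S2 and C5. S2 has C3 on one side and C6 on the other, and it carries no substituent. C5 and C6 hold one hydrogen each and are joined by a double bond. The ring in this molecule has four members. Here is the reaction as drawn, with labels on the reacting atoms: `CC(C)(C)O[C@H:3]1[CH:5]=[CH:6][S:2]1>>CC(C)(C)O/[CH:3]=[CH:5]/[CH:6]=[S:2]`. As drawn, from left to right, this step is a four-electron ring opening of a 2H-thiete.

Now compare the two sides of the arrow, atom by atom. S2-C3 breaks. The ring is gone on the right, and you are left with an open chain running from C3 through C5 and C6 to S2. C5-C3 rises to a double bond. C6-C5 drops to a single bond. S2-C6 rises to a double bond. The tert-butoxy group stays on C3 on both sides, so the oxygen stands at one end of the chain, and S2, with C6 as its sole neighbour, stands at the other.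

For the path itself, the level is B3LYP-D3(BJ)/def2-SVP in the gas phase, the energies are given in electronic energy and a barrier is counted from the minimum at the reactant end of the path, unless something else is named. Along the way, charges are IAO charges and bond orders are Wiberg bond orders in the IAO basis.

Keep your eye on S2-C3. How long is that bond, and what order does it have, in the middle of the stretch? The point at 50% of the stretch of the path in which the bonds change has an electronic energy at B3LYP-D3(BJ)/def2-SVP in the gas phase of 6.4 kcal/mol above the minimum at the reactant end of the path, with 2.43 Å for S2-C3 (bond order 0.51).

Where does the transition state lie? The transition state lies at 52% of the stretch of the path in which the bonds change. Is that early or late? Judged by how far the bond change has come at the transition state, 49% (under 40% early, over 60% late), the transition state is central; the per cent of the stretch says where it lies on the way, which is another measure. And at what point of the stretch is S2-C3 changed by half? S2-C3 is half changed at 52% of the stretch of the path in which the bonds change. Along the path the bonds change in one stage.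

How high is the climb to the transition state? The calculation gives a barrier that comes to 6.4 kcal/mol in electronic energy above the minimum at the reactant end of the path at B3LYP-D3(BJ)/def2-SVP in the gas phase. Beside it stands a barrier that comes to 11.5 kcal/mol in electronic energy above the minimum at the reactant end of the path at ωB97M-V/def2-TZVP//B3LYP-D3(BJ)/def2-SVP in the gas phase.

Now stay with S2-C3 and go on past the transition state. What are its length and order there? The point at 74% of the stretch of the path in which the bonds change has an electronic energy at B3LYP-D3(BJ)/def2-SVP in the gas phase of 4.3 kcal/mol above the minimum at the reactant end of the path, with 2.62 Å for S2-C3 (bond order 0.28). From the point at 74% of that stretch the energy has 20.8 kcal/mol yet to fall to the minimum at the product end of the path. For the whole step you have a reaction energy that comes to -16.5 kcal/mol in electronic energy between the minima at the two ends of the path at B3LYP-D3(BJ)/def2-SVP in the gas phase.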